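`C[c:1]1ccn([CH3:3])[n:7]1`

The bonds to be made and broken, N7-H3 and C3-H3, carry their heavy-atom labels in `C[c:1]1ccn([CH3:3])[n:7]1>>C[c:1]1cc[n+]([CH2-:3])[nH:7]1`. A hydrogen-nitrogen bond forms and a carbon-hydrogen bond breaks: this pattern the step shares with the other members of its class, steps that start from one molecule, all from two public data sets, all recomputed alike. The class takes in which changing bonds share an atom and leaves out all else in a structure; in size the members go up to 9 non-hydrogen atoms. The reactant, `C[c:1]1ccn([CH3:3])[n:7]1`, is a dimethylpyrazole: a five-membered ring of three carbon atoms and two adjacent nitrogen atoms, with no formal charge on any atom. One methyl group stands on the ring carbon C1, which is bonded to N7. N7 is the ring nitrogen with no substituent. Its other neighbour in the ring is the nitrogen that bears the second methyl group, whose carbon is C3. H3 is one of the three hydrogens on C3. C3 and N7 are both bonded to that same ring nitrogen, and H3 passes from the one to the other. C3-H3 breaks and N7-H3 forms in the same step. The product, `[CH2-:3][n+]1cc[c:1](C)[nH:7]1`, has a new bond from N7 to H3, and N7 now bears this hydrogen. C3 is now a methylene end with a formal negative charge, and the ring nitrogen bonded to it has a formal positive charge. Barriers from the minimum at the reactant end of the path, in electronic energy, in the gas phase, on geometries optimised at B3LYP-D3(BJ)/def2-SVP. +0.9 kcal/mol: by so much this step's barrier moves from B3LYP-D3(BJ)/def2-SVP, 69.0 kcal/mol, to ωB97M-V/def2-TZVP, 69.9 kcal/mol. In its class, 223 steps computed alike, the same change comes to -0.8 kcal/mol in the median and to between -2.2 kcal/mol and +1.9 kcal/mol in eight of ten: this step lies inside that span. The class's median move, -0.8 kcal/mol, is smaller than the allowance, so it is the allowance that counts; what carries over to a next step computed alike is the barrier at B3LYP-D3(BJ)/def2-SVP plus the class's median, with an allowance of 2.7 kcal/mol, as an estimate of the barrier at ωB97M-V/def2-TZVP: it held in eight of ten or more of these steps. Taken as it is, this step's barrier at B3LYP-D3(BJ)/def2-SVP misses the one at ωB97M-V/def2-TZVP by 0.9 kcal/mol; with the median added it reads 68.2 kcal/mol and misses by 1.7 kcal/mol: within the allowance; for this one step adding the median widens the miss. The 223 steps counted include this step.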